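Start with the molecule as drawn, `[H]/N=[C:4](\[C:5](N)=O)[NH:7][C:2](=O)N=C`. The carbon C4 carries an imine nitrogen, the primary amide carbon C5 and the nitrogen N7. N7 in turn is joined to the carbonyl carbon C2, and C2 bears a nitrogen that ends in a methylene group. The products are `C=N[C:2](=O)[C:5](N)=O` and `N=[C:4]=[NH:7]`. Comparing the two sides tells which bonds are touched. In the product, C5 is attached to C2, so C2-C5 forms. C4 leaves with N7 and its imine nitrogen, so C5-C4 breaks and N7-C2 breaks. The amide carbon, in short, moves from C4 across to C2, and a three-atom fragment is released. The four atoms C2, N7, C4 and C5 are the ones at work, and at the transition state the reacting atoms form a ring of four atoms.

How high is the barrier for such a shift? What do related reactions say about it?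

The members of the class share this much: C2-C5 forms, C5-C4 and N7-C2 break, and N7-C4 changes its bond order, from one reactant molecule, in the RGD1 data set, computed anew at B3LYP-D3(BJ)/def2-SVP. Nothing else is shared by rule. The numbers of the class are counted over 31 of the reactions of this class from the RGD1 data set that we have computed anew, each with a path of our own that joins its two ends.

For what comes next, energies are given in electronic energy at ωB97M-V/def2-TZVP//B3LYP-D3(BJ)/def2-SVP in the gas phase, unless something else is named, and a barrier is counted from the minimum at the reactant end of the path. How close does a median of relatives come to a given member? The test made on the card itself gives a mean absolute error of 12.4 kcal/mol for the card's own estimate of the barrier in electronic energy (the median of the other members), each member left out in turn. That is the yardstick to keep in mind while reading the anchor. The anchor itself is a median barrier of the class of 84.1 kcal/mol in electronic energy above the minimum at the reactant end of the path. Toward the upper end of the spread stands a 90th-percentile barrier of the class of 101.0 kcal/mol.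

What does this say for the molecule at hand? Here the class card's estimate of 84.1 kcal/mol for the barrier in electronic energy above the minimum at the reactant end of the path at ωB97M-V/def2-TZVP//B3LYP-D3(BJ)/def2-SVP in the gas phase, made without this reaction, came out 4.5 kcal/mol too low. The saddle point located for this reaction has a barrier of 88.6 kcal/mol in electronic energy above the minimum at the reactant end of the path at ωB97M-V/def2-TZVP//B3LYP-D3(BJ)/def2-SVP in the gas phase. For the two products against the starting material, the same calculation finds a reaction energy of 18.4 kcal/mol in electronic energy between the minima at the two ends of the path at ωB97M-V/def2-TZVP//B3LYP-D3(BJ)/def2-SVP in the gas phase.

Now the geometry of the four-atom ring. How long are the three bonds at the top of the path, and how near do the relatives come? Begin with the new carbon-carbon bond: the class card's estimate of 1.95 Å for C2-C5 at the transition state, made without this reaction, came out 0.03 Å too short. Among the relatives, the tight end of the range is a 10th-percentile C2-C5 length of 1.68 Å at the transition states of the class. For the carbon-carbon bond that is given up, the class card's estimate of 2.07 Å for C5-C4 at the transition state, made without this reaction, came out 0.16 Å too short, and the stretched end of the range is a 90th-percentile C5-C4 length of 2.47 Å at the transition states of the class. For the bond from nitrogen to the carbonyl carbon, the class card's estimate of 1.60 Å for N7-C2 at the transition state, made without this reaction, came out 0.01 Å too long. The spread for that bond is marked by a median N7-C2 length of 1.60 Å at the transition states of the class and a 90th-percentile N7-C2 length of 1.89 Å.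

The optimised saddle point of this reaction itself has C2-C5 at 1.98 Å and C5-C4 at 2.23 Å and N7-C2 at 1.59 Å at the transition state. Setting the two carbon-carbon distances side by side, C5-C4 at the transition state, 2.23 Å, is longer than C2-C5, 1.98 Å.

Lengths of different bonds are one thing; how far has a bond changed? For that question, by bond order is meant the Wiberg bond order in the IAO basis, at B3LYP-D3(BJ)/def2-SVP. On that measure, C5-C4 is further along than C2-C5 at the transition state. Likewise, at the transition state, C5-C4 is further along than N7-C2. Where along the path does the top lie? By the computed path, the saddle point is central.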